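Two groups sit next to the reacting atoms in `CC(C)/[CH:5]=[S+:6]/[O-:4].CC(=O)[C:9]#[CH:8]>>CC(=O)[C:9]1=[CH:8][O:4][S:6][C@H:5]1C(C)C`: an isopropyl group on C5 and an acetyl group on C9. The step drawn here, read from left to right, is a 1,3-dipolar cycloaddition of a sulfine (a thiocarbonyl oxide) to an alkyne.

In the sulfine `CC(C)/[CH:5]=[S+:6]/[O-:4]`, C5 carries that isopropyl group and one hydrogen, and a double bond joins it to S6. S6 bears a formal positive charge and carries O4, which bears a formal negative charge, so the three reacting atoms of this molecule run C5, S6, O4, with sulfur in the middle. In the alkyne `[CH:8]#[C:9]C(C)=O`, a triple bond joins C9 to C8. C8 is the terminal carbon and carries one hydrogen; C9 carries the carbonyl carbon of the acetyl group, and that carbonyl group stands outside the set of reacting atoms. The ends of the sulfine chain pair with the alkyne carbons in one particular way: C5 meets C9, the carbon with the acetyl group, and O4 meets C8, the carbon with the hydrogen. Two bonds form, C5-C9 and O4-C8. C5-S6 drops to a single bond, and C9-C8 drops to a double bond. At the saddle point the reacting atoms form a ring of five atoms: C5, S6, O4, C8 and C9.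

The product `CC(=O)[C:9]1=[CH:8][O:4][S:6][C@H:5]1C(C)C` holds a new five-membered ring with sulfur and oxygen as neighbours, and it is drawn with neutral atoms throughout. The acetyl group stands on one end of the ring's carbon-carbon double bond, and the ring oxygen on the other. C5, now a ring carbon bearing the isopropyl group and one hydrogen, is drawn as a stereocentre.

The geometries come from B3LYP-D3(BJ)/def2-SVP; the barriers, electronic energies in the gas phase, count from the separated molecules. From B3LYP/def2-SVP to B3LYP-D3(BJ)/def2-SVP this step's barrier goes from 13.6 kcal/mol to 4.7 kcal/mol: by -8.9 kcal/mol. The class's own record, 511 steps computed alike: a median move of -8.9 kcal/mol, eight of ten from -10.6 kcal/mol to -6.8 kcal/mol: this step lies inside that span. In eight of ten or more of these steps the class's median, added to the barrier at B3LYP/def2-SVP, gave the barrier at B3LYP-D3(BJ)/def2-SVP to within 2.1 kcal/mol: on a next step of the class computed alike allow for that much. On this step itself 13.6 kcal/mol with the median added gives 4.7 kcal/mol, 0.0 kcal/mol from the 4.7 kcal/mol at B3LYP-D3(BJ)/def2-SVP: within that allowance. A basis as small as def2-SVP describes oxidised sulfur poorly. This step's barrier is better taken from ωB97M-V/def2-TZVP, which on the same geometries gives 16.4 kcal/mol.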